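`FC(F)(F)[C:3]1=[CH:8][CH2:9]C[CH2:6]1>>FC(F)(F)[C:3]1=[CH:6]C[CH:9]=[CH:8]1.[H][H]`

`Fc1c(F)c(F)c([C:3]2=[CH:8][CH2:9]C[CH2:6]2)c(F)c1F>>Fc1c(F)c(F)c([C:3]2=[CH:6]C[CH:9]=[CH:8]2)c(F)c1F.[H][H]`

Each of the two reactions drawn here, read from left to right, is a loss of dihydrogen from a five-membered ring (a 1,4-elimination across the ring).

What stays the same in the trifluoromethyl member and the pentafluorophenyl member: the reactant is a cyclopentene, a five-membered carbon ring with one double bond, drawn between C3 and C8. Going round the ring from C3: C8, which carries one hydrogen; C9, a methylene; an unlabelled methylene that keeps its bonds as drawn; C6, another methylene; then back to C3. H9 is one of the hydrogens on C9, and H6 is one of the hydrogens on C6. The H9-H6 bond forms, while the H9-C9 bond and the C6-H6 bond break. In the ring, C8-C3 drops to a single bond, C3-C6 rises to a double bond and C9-C8 rises to a double bond. The products in each case are dihydrogen and a cyclopentadiene, with the unlabelled methylene as the one ring carbon outside the two double bonds.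

The one change is the group on C3: a trifluoromethyl group in the trifluoromethyl member, and a pentafluorophenyl ring, attached through one of its carbons, in the pentafluorophenyl member. So the group stands on a reacting atom: C3 carries no hydrogen of its own, and both of its ring bonds change. C3 is bonded directly to C6, and C9 is two bonds away from it. The group is drawn the same on both sides of each reaction.

A barrier means, for both members, the height above the reactant at its lowest located minimum; the kind of energy and the level stay the same throughout: electronic energy, at B3LYP-D3(BJ)/def2-SVP; at 1.0 kcal/mol or less a gap counts as too close to call; one set of geometries, from the gas phase, serves both media.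

In the gas phase the barrier is 62.2 kcal/mol for the trifluoromethyl member and 61.1 kcal/mol for the pentafluorophenyl member, a gap of 1.1 kcal/mol with the pentafluorophenyl member as the lower.

In a conductor-like polarizable continuum model of acetonitrile, the trifluoromethyl member has a barrier of 61.6 kcal/mol and the pentafluorophenyl member one of 60.6 kcal/mol; the gap, 1.0 kcal/mol, is too close to call.

From the gas phase to the conductor-like model of acetonitrile the trifluoromethyl member's barrier moves by -0.6 kcal/mol and the pentafluorophenyl member's by -0.5 kcal/mol; the gap, the pentafluorophenyl member's barrier less the trifluoromethyl member's, goes from -1.1 kcal/mol to -1.0 kcal/mol: a move of 0.1 kcal/mol.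

Over 213 counted pairs, made of 178 reactions of this class, a gap moves by 0.1 kcal/mol in the median where a barrier moves by 0.6 kcal/mol (sizes alone), and by 0.2 kcal/mol or less in eight pairs of ten; of the 60 pairs whose gap is called in the gas phase, the order in the conductor-like model of acetonitrile is the same in 53, the reverse in none and too close to call in 7; this pair is one of those counted.

Should a further pair of this class come up, take the gap in the gas phase as the estimate of the gap in the conductor-like model of acetonitrile, usually to within 0.2 kcal/mol; against a gap's 0.1 kcal/mol, a barrier's own median move is 0.6 kcal/mol: twice as much or more; these numbers are on the change of medium alone, not on how true the continuum model is.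

Worked on this pair: a move of 0.1 kcal/mol, within the allowance of 0.2 kcal/mol; the order of the two is called in the gas phase and too close to call in the conductor-like model of acetonitrile.

How often such an estimate holds was counted on some computed cases of the class; for further cases it may hold less often.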